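Could you walk me along this reaction, from the two molecules on the left to the ring on the right: `c1ccc([N-:9][N+:1]#[CH:3])cc1.CC(=O)[C:5]#[CH:6]>>CC(=O)[c:5]1[n:9](-c2ccccc2)[n:1][cH:3][cH:6]1`?

Gladly, and we begin at the reactant end, with nothing but the structures in front of us. One partner is `[CH:3]#[N+:1][N-:9]c1ccccc1`. Read it from the phenyl ring outward: the ring carries N9, which bears the formal minus charge; N9 is bonded to N1, which bears the formal plus charge; and N1 is joined by a triple bond to C3, a carbon with one hydrogen. The other partner is `[CH:6]#[C:5]C(C)=O`. Its triple bond joins C5 and C6: C6 carries a hydrogen, and C5 carries the acetyl group.

As drawn, from left to right, this step is a 1,3-dipolar cycloaddition of a nitrile imine to an alkyne.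

Now look at the right-hand side. The product is `CC(=O)[c:5]1[cH:6][cH:3][n:1][n:9]1-c1ccccc1`. It holds a five-membered ring. Going round that ring we meet N9, N1, C3, C6 and C5, and then N9 again. Two bonds must form to close it: C3-C6 and N9-C5. N9 keeps its phenyl ring and C5 keeps its acetyl group, so these two groups stand on neighbouring ring atoms. C3-N1 and C6-C5 are triple bonds on the left and ring bonds on the right.

The drawing leaves the path itself open, and for that we turn to the calculation. For its numbers, unless the sentence names something else, read every energy as electronic energy at B3LYP-D3(BJ)/def2-SVP in the gas phase and every barrier as measured from the complex of the two partners. Also, by bond order is meant the Wiberg bond order in the IAO basis.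

Where does the transition state lie? 12% of the stretch of the path in which the bonds change lies before the transition state. The calculation finds a barrier that comes to 5.1 kcal/mol above the complex of the two partners, in electronic energy at B3LYP-D3(BJ)/def2-SVP in the gas phase. Beside it stands a barrier that comes to 8.0 kcal/mol above the complex of the two partners, in electronic energy at ωB97M-V/def2-TZVP//B3LYP-D3(BJ)/def2-SVP in the gas phase.

Now take C3 and C6, then N9 and C5, and look at the distance within each pair. 25% into the stretch of the path in which the bonds change, the electronic energy at B3LYP-D3(BJ)/def2-SVP in the gas phase stands at 0.5 kcal/mol above the complex of the two partners; C3-C6 is 1.97 Å long (bond order 0.54), N9-C5 is 2.61 Å long (0.20).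

Do the two new bonds change together or one after the other? Along the path C3-C6 changes before N9-C5. And where does each of them reach the midpoint of its change? C3-C6 reaches half of its change at 30% of the stretch of the path in which the bonds change, and N9-C5 reaches half of its change at 64% of that stretch. The path runs in two stages through a single transition state, with no minimum between them.

Turn again to C3-C6 and N9-C5. 99% into the stretch of the path in which the bonds change, the electronic energy at B3LYP-D3(BJ)/def2-SVP in the gas phase stands at 85.1 kcal/mol below the complex of the two partners; C3-C6 is 1.43 Å long (bond order 1.28), N9-C5 is 1.40 Å long (1.17).

At 99% of that stretch the path is not yet at its end: the energy there lies 18.6 kcal/mol above the minimum at the product end of the path. Over the whole path the calculation gives a reaction energy that comes to -103.7 kcal/mol between the minima at the two ends of the path, in electronic energy at B3LYP-D3(BJ)/def2-SVP in the gas phase.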